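Question: for the fragmentation `[H]/N=[C:5](\C)[CH:1](C)[CH2:7][NH2:9]>>C[CH:1]=[CH2:7].[H]/N=[C:5](\C)[NH2:9]`, how high is the barrier when the geometries are kept and the level of theory is exchanged?

Answer. One bond has to be made, C5-N9, which forms between the imine carbon and the amino nitrogen. Two bonds have to go: C5-C1 breaks, and N9-C7 breaks. The bond between them, C1-C7, rises to a double bond. In the reactant `[H]/N=[C:5](\C)[CH:1](C)[CH2:7][NH2:9]` the imine carbon C5 carries a methyl group and is joined to C1; C1 carries a methyl group of its own and the methylene C7, and C7 holds the amino group N9. The products are the alkene `[CH2:7]=[CH:1]C`, which holds C1 and C7, and `[H]/N=[C:5](\C)[NH2:9]`, which holds C5 and N9. At the saddle point the reacting atoms C5, C1, C7 and N9 form a ring of four atoms.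

The saddle point and the minima on both sides of it were optimised at B3LYP-D3(BJ)/def2-SVP in the gas phase; each of the other levels is a single point on those structures. What is open can be put as questions. How high is the barrier for exchanging these bonds within the ring of four? What does each of the other levels give for it? What does the dispersion term contribute? A convention comes ahead of the energies: unless something else is named, an energy here is an electronic energy at B3LYP-D3(BJ)/def2-SVP in the gas phase, and a barrier is counted from the minimum at the reactant end of the path.

As for the barriers, with the saddle point and the minima on both sides kept as optimised at B3LYP-D3(BJ)/def2-SVP, the barrier in electronic energy above the minimum at the reactant end of the path in the gas phase comes to 71.7 kcal/mol at B3LYP-D3(BJ)/def2-SVP, 72.6 kcal/mol at B3LYP/def2-SVP, 76.9 kcal/mol at M06-2X/def2-TZVP and 77.3 kcal/mol at ωB97M-V/def2-TZVP.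

The reaction energies are taken in the same order of levels. At the geometry's own level the calculation finds a reaction energy in electronic energy between the minima at the two ends of the path at B3LYP-D3(BJ)/def2-SVP in the gas phase that comes to 7.8 kcal/mol. With the dispersion term left out there is a reaction energy in electronic energy between the minima at the two ends of the path at B3LYP/def2-SVP//B3LYP-D3(BJ)/def2-SVP in the gas phase that comes to 6.4 kcal/mol. The next level yields a reaction energy in electronic energy between the minima at the two ends of the path at M06-2X/def2-TZVP//B3LYP-D3(BJ)/def2-SVP in the gas phase that comes to 8.6 kcal/mol. The remaining level has a reaction energy in electronic energy between the minima at the two ends of the path at ωB97M-V/def2-TZVP//B3LYP-D3(BJ)/def2-SVP in the gas phase that comes to 9.1 kcal/mol.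

Now the shifts against the geometry's own level. On the dispersion term, at B3LYP-D3(BJ)/def2-SVP, in electronic energy, the D3(BJ) dispersion term moves the barrier, counted from the minimum at the reactant end of the path, by 0.9 kcal/mol, which counts as about the same. For the next level, going from B3LYP-D3(BJ)/def2-SVP to M06-2X/def2-TZVP//B3LYP-D3(BJ)/def2-SVP, in electronic energy in the gas phase, raises the barrier, counted from the minimum at the reactant end of the path, by 5.2 kcal/mol. For the remaining one, going from B3LYP-D3(BJ)/def2-SVP to ωB97M-V/def2-TZVP//B3LYP-D3(BJ)/def2-SVP, in electronic energy in the gas phase, raises the barrier, counted from the minimum at the reactant end of the path, by 5.6 kcal/mol.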